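`C[c:5]1c/[c:7]1=[N:9]/[C:2](C)(C)[CH3:1]`

Let us look at what sits where. C5 is a carbon of a three-membered ring and carries a methyl group. C7 is its neighbour in that ring, and it carries a double bond to N9. N9 bears a tert-butyl group through C2, and C1 is one of the three methyl carbons on C2, with H1 among its hydrogens.

We write the step as `C[c:5]1c/[c:7]1=[N:9]/[C:2](C)(C)[CH3:1]>>C[C:2](C)=[CH2:1].C/[CH:5]=C/[C:7]#[N:9]`. Comparing the two sides, C5-H1 forms, while C1-H1, C2-N9 and C7-C5 break. C2-C1 rises to a double bond and C7-N9 rises to a triple bond, the cyano group of the product. The reacting atoms H1, C1, C2, N9, C7 and C5 make a ring of six atoms at the transition state.

What should we look for from the structures alone? The forecaster reasoned that C7-C5 would play the part of the pi bond in an ene reaction. Losing the ring and gaining the cyano group should bring the barrier down. Three bonds loosening at once should work against that. The forecaster thought that the weak ring bond C7-C5 would give way first as H1 nears C5. It reasoned that C2-N9 would wait until the cyano group and the C2-C1 double bond could take up the electrons. From the structures one would expect a central transition state. One would also expect a path in two stages, ring opening with the hydrogen shift and then loss of the alkene.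

Before we walk the path, we fix our terms: barriers are counted from the minimum at the reactant end of the path; unless something else is named they are given in electronic energy, in the gas phase, at B3LYP-D3(BJ)/def2-SVP. By bond order is meant the Wiberg bond order in the IAO basis, by charge the IAO charge.

Our eye goes to C7-C5 and C2-N9: 25% into the stretch of the path in which the bonds change, the electronic energy at B3LYP-D3(BJ)/def2-SVP in the gas phase stands at 30.1 kcal/mol above the minimum at the reactant end of the path; C5-H1 is 2.05 Å long (bond order 0.06), C1-H1 is 1.11 Å long (0.89), C2-N9 is 1.51 Å long (0.89), C7-C5 is 1.89 Å long (0.55). Where does the transition state lie? The transition state comes at 65% of the stretch of the path in which the bonds change. The blind forecast that the transition state would be central holds: judged by how far the bond changes have come, the transition state is central.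

The calculation gives a barrier of 42.7 kcal/mol in electronic energy above the minimum at the reactant end of the path at B3LYP-D3(BJ)/def2-SVP in the gas phase. Beside it stands a barrier of 49.0 kcal/mol in electronic energy above the minimum at the reactant end of the path at ωB97M-V/def2-TZVP//B3LYP-D3(BJ)/def2-SVP in the gas phase. As for the height, the blind forecast of 37.0 kcal/mol for the barrier in electronic energy above the minimum at the reactant end of the path at B3LYP-D3(BJ)/def2-SVP in the gas phase lies 5.7 kcal/mol under the calculated value.

Do the bonds change together or one after the other? The blind forecast that the path would run in two stages does not hold: along the path the bonds change in one stage. Turning to the sequence, the forecast that C7-C5 would change before C2-N9 along the path holds: along the path C2-N9 lags behind C7-C5. For the ring bond and the bond to N9, C7-C5 is half changed at 29% of the stretch of the path in which the bonds change, and C2-N9 is half changed at 66% of that stretch. Around H1, along the path C1-H1 and C5-H1 change together.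

Next we watch C5-H1 and C1-H1: 75% into the stretch of the path in which the bonds change, the electronic energy at B3LYP-D3(BJ)/def2-SVP in the gas phase stands at 33.9 kcal/mol above the minimum at the reactant end of the path; C5-H1 is 1.36 Å long (bond order 0.63), C1-H1 is 1.54 Å long (0.30), C2-N9 is 1.92 Å long (0.31), C7-C5 is 2.17 Å long (0.10). At 75% of that stretch the path is not yet at its end: the energy there lies 60.5 kcal/mol above the minimum at the product end of the path. The step comes out with a -26.6 kcal/mol reaction energy in electronic energy between the minima at the two ends of the path at B3LYP-D3(BJ)/def2-SVP in the gas phase.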